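You asked: how high is the barrier for this ring to lose dinitrogen, and what exactly does "the barrier" mean?

Start with the drawing: `C[C@@H:3]1[CH:7]=[C:1](Br)[CH2:9][N:4]=[N:2]1>>C/[CH:3]=[CH:7]\[C:1](Br)=[CH2:9].[N:4]#[N:2]`. The left side is a six-membered ring. C3 carries a methyl group and is bonded to N2. C9 is a methylene carbon bonded to N4, and N2 and N4 are joined by a double bond. C1 carries a bromine atom and a double bond to C7.

Now compare the two sides. C3-N2 breaks and C9-N4 breaks. C3-C7 rises to a double bond, C1-C9 rises to a double bond and C7-C1 drops to a single bond. The two nitrogens leave as dinitrogen.

The step drawn here, read from left to right, is a retro-Diels-Alder loss of dinitrogen from a 3,6-dihydropyridazine to a diene.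

Before any calculation, what would the structures alone suggest? The forecaster pictured one concerted pericyclic loss of dinitrogen. It reasoned that a six-electron passage of that kind would keep the barrier from being high. It expected the methyl group on C3 to stabilise the developing character at that carbon slightly. The bromine on C1 should have only a small effect. The forecaster reasoned that the new nitrogen-nitrogen triple bond and the conjugated diene should carry the step steeply downhill.

Now to your second question. A barrier is the climb from a chosen starting point up to the saddle point, and one saddle point can carry several correct numbers. What follows is electronic energy at ωB97M-V/def2-TZVP on geometries from B3LYP-D3(BJ)/def2-SVP in the gas phase wherever nothing else is named, with each barrier counted from the reactant at its lowest located minimum. For this step the calculation gives a barrier in electronic energy above the reactant at its lowest located minimum at ωB97M-V/def2-TZVP//B3LYP-D3(BJ)/def2-SVP in the gas phase that comes to 16.2 kcal/mol. The blind forecast of 32.0 kcal/mol for the barrier in electronic energy above the reactant at its lowest located minimum at ωB97M-V/def2-TZVP//B3LYP-D3(BJ)/def2-SVP in the gas phase lies 15.8 kcal/mol over the calculated value.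

What happens if the method changes and the structures stay as they are? With the saddle point and the minima on both sides kept as optimised at B3LYP-D3(BJ)/def2-SVP, the barrier in electronic energy above the reactant at its lowest located minimum in the gas phase comes to 12.8 kcal/mol at B3LYP-D3(BJ)/def2-SVP, 15.8 kcal/mol at M06-2X/6-31G(d), 17.1 kcal/mol at PBE0-D3(BJ)/def2-SVP, 19.0 kcal/mol at ωB97X-D/def2-SVP and 16.2 kcal/mol at ωB97M-V/def2-TZVP. Taking the shifts one at a time, in electronic energy in the gas phase, the change from B3LYP-D3(BJ)/def2-SVP to M06-2X/6-31G(d)//B3LYP-D3(BJ)/def2-SVP raises the barrier, counted from the reactant at its lowest located minimum, by 2.9 kcal/mol. Next, in electronic energy in the gas phase, the change from B3LYP-D3(BJ)/def2-SVP to PBE0-D3(BJ)/def2-SVP//B3LYP-D3(BJ)/def2-SVP raises the barrier, counted from the reactant at its lowest located minimum, by 4.3 kcal/mol. Finally, in electronic energy in the gas phase, the change from B3LYP-D3(BJ)/def2-SVP to ωB97X-D/def2-SVP//B3LYP-D3(BJ)/def2-SVP raises the barrier, counted from the reactant at its lowest located minimum, by 6.2 kcal/mol.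

Surrounding the molecule with a continuum is the remaining change to look at. In the first case, going from the gas phase to a conductor-like polarizable continuum model of acetonitrile at B3LYP-D3(BJ)/def2-SVP, in electronic energy, raises the barrier, counted from the reactant at its lowest located minimum, by 1.8 kcal/mol. In the second, going from the gas phase to the SMD (solvation model based on density) continuum model of acetonitrile at B3LYP-D3(BJ)/def2-SVP, in electronic energy, raises the barrier, counted from the reactant at its lowest located minimum, by 2.5 kcal/mol. In the third, going from the gas phase to the SMD (solvation model based on density) continuum model of toluene at B3LYP-D3(BJ)/def2-SVP, in electronic energy, raises the barrier, counted from the reactant at its lowest located minimum, by 1.5 kcal/mol.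

So where does the step lead? The calculation arrives at a reaction energy in electronic energy between the minima at the two ends of the path at ωB97M-V/def2-TZVP//B3LYP-D3(BJ)/def2-SVP in the gas phase that comes to -36.7 kcal/mol. Beside it stands a reaction energy in electronic energy between the minima at the two ends of the path at B3LYP-D3(BJ)/def2-SVP in the gas phase that comes to -32.2 kcal/mol. One further figure is a reaction energy in electronic energy between the separate, relaxed molecules of the two sides at ωB97M-V/def2-TZVP//B3LYP-D3(BJ)/def2-SVP in the gas phase that comes to -35.5 kcal/mol. On this end of the step, the blind forecast of -45.0 kcal/mol for the reaction energy in electronic energy between the separate, relaxed molecules of the two sides at ωB97M-V/def2-TZVP//B3LYP-D3(BJ)/def2-SVP in the gas phase lies 9.5 kcal/mol under the calculated value.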